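Which ways can `C=C/C=C/Br` and `C=CC(=O)NC` join into a ring, and how high is the barrier for each?

Good question; let's begin with the labelled drawings, `Br/[CH:2]=[CH:8]/[CH:4]=[CH2:3]` and `CNC(=O)[CH:7]=[CH2:6]`. In the first, the four reacting carbons run C2, C8, C4, C3. Bromine sits on C2 at one end of that chain, and the other end, C3, is a bare methylene end. In the second, the amide group sits on C7, and its double-bond neighbour C6 is a bare methylene end. Each molecule therefore has two different ends, so there are two ways to pair them.

On the ortho paths, C3-C6 and C2-C7 form, which places the carbon bearing bromine right beside the carbon bearing the amide. On the meta paths, C3-C7 and C2-C6 form, which leaves C6 between those two carbons. On every path, C4-C8 rises to a double bond, while C3-C4, C8-C2 and C6-C7 drop to single bonds. Each pairing also comes in two forms, named exo and endo. The exo meta path leads to `CNC(=O)[C@H]1CC=C[C@H](Br)C1`, the endo meta path to `CNC(=O)[C@@H]1CC=C[C@H](Br)C1`, the endo ortho path to `CNC(=O)[C@@H]1CCC=C[C@@H]1Br` and the exo ortho path to `CNC(=O)[C@H]1CCC=C[C@@H]1Br`. At each transition state the reacting atoms form a ring of six atoms, and the amide carbonyl group is s-cis to the reacting C6-C7 double bond.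

Here is what one would expect from the structures alone. The forecaster reasoned that the lone pairs of bromine would donate into the diene and put the largest coefficient of its highest occupied orbital on C3. The forecaster expected the largest unoccupied coefficient of the amide molecule to sit on C6. Matching these coefficients should pair C3 with C6, and that pairing would be ortho. The forecaster argued that the meta paths would carry clearly higher barriers. The forecaster thought that the carbonyl group would give each endo path a weak stabilizing interaction with the diene, and that the exo paths would lack it. The forecaster expected that the barriers would rise in the order endo ortho, exo ortho, endo meta, exo meta.

Energies are given in electronic energy at ωB97M-V/def2-TZVP//B3LYP-D3(BJ)/def2-SVP in the gas phase, unless something else is named, and a barrier is counted from the separated molecules. On the four barriers, the blind forecast that the barriers would rise in the order the endo ortho path, the exo ortho path, the endo meta path and the exo meta path holds as far as the calculation tells them apart: in rising order of the barrier in electronic energy above the separated molecules at ωB97M-V/def2-TZVP//B3LYP-D3(BJ)/def2-SVP in the gas phase: the exo ortho path, 15.3 kcal/mol, and the endo ortho path, 16.0 kcal/mol, about the same; the exo meta path, 17.1 kcal/mol, and the endo meta path, 17.9 kcal/mol, about the same. Within the ortho pair, the barrier in electronic energy above the separated molecules at ωB97M-V/def2-TZVP//B3LYP-D3(BJ)/def2-SVP in the gas phase of the exo ortho path and that of the endo ortho path lie 0.7 kcal/mol apart, which counts as about the same. The exo ortho path and the endo ortho path lie too close to name a winner. Between the two exo paths, the barrier in electronic energy above the separated molecules at ωB97M-V/def2-TZVP//B3LYP-D3(BJ)/def2-SVP in the gas phase of the exo meta path lies 1.8 kcal/mol above that of the exo ortho path. The whole series spans a range of 2.6 kcal/mol between the lowest and the highest value of the barrier in electronic energy above the separated molecules at ωB97M-V/def2-TZVP//B3LYP-D3(BJ)/def2-SVP in the gas phase in the series.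

Now let's look inside the transition states. Here, by bond order is meant the Wiberg bond order in the IAO basis, by charge the IAO charge, at B3LYP-D3(BJ)/def2-SVP. The transition state is early in all four paths. Take the forming bonds on the meta paths: on average the two forming bonds stand at 35% of their change in bond order at the transition state of the exo meta path, and on average the two forming bonds stand at 35% of their change in bond order at the transition state of the endo meta path. Turning to the ortho paths, on average the two forming bonds stand at 35% of their change in bond order at the transition state of the endo ortho path, and on average the two forming bonds stand at 35% of their change in bond order at the transition state of the exo ortho path.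

Synchronicity is the next thing to set side by side: in rising order of the synchronicity at the transition state: the endo ortho path, 0.76, and the exo ortho path, 0.77, about the same; the exo meta path, 0.87, and the endo meta path, 0.88, about the same. On one ortho path the two bonds can be told apart: at the transition state of the endo ortho path, C3-C6 is further along than C2-C7.

Charges come next, at C2, the carbon that carries bromine. The ortho paths show -0.20 e on C2 at the transition state of the endo ortho path and -0.19 e on C2 at the transition state of the exo ortho path. The meta paths show -0.17 e on C2 at the transition state of the endo meta path and -0.17 e on C2 at the transition state of the exo meta path.

That leaves the products. The calculation gives a reaction energy on the exo meta path of -50.5 kcal/mol in electronic energy between the separate, relaxed molecules of the two sides at ωB97M-V/def2-TZVP//B3LYP-D3(BJ)/def2-SVP in the gas phase. Its endo partner has a reaction energy on the endo meta path of -48.2 kcal/mol in electronic energy between the separate, relaxed molecules of the two sides at ωB97M-V/def2-TZVP//B3LYP-D3(BJ)/def2-SVP in the gas phase. Among the ortho products, there is a reaction energy on the endo ortho path of -49.0 kcal/mol in electronic energy between the separate, relaxed molecules of the two sides at ωB97M-V/def2-TZVP//B3LYP-D3(BJ)/def2-SVP in the gas phase. Beside it stands a reaction energy on the exo ortho path of -49.8 kcal/mol in electronic energy between the separate, relaxed molecules of the two sides at ωB97M-V/def2-TZVP//B3LYP-D3(BJ)/def2-SVP in the gas phase.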